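`C[C:3](=[O:1])[CH:8]=[C:9]=[O:7].Brc1ccc([C:6]#[CH:2])cc1`

Notes on one swapped group. The alkyne carbon C6 carries the group that varies: a 4-bromophenyl ring in `[CH:2]#[C:6]c1ccc(Br)cc1` and a trifluoromethyl group in `[CH:2]#[C:6]C(F)(F)F`. Its neighbour C2 is the terminal carbon and carries a hydrogen. The other partner is the same in both members, `C[C:3](=[O:1])[CH:8]=[C:9]=[O:7]`: C3 bears a methyl group and the carbonyl oxygen O1, C8 is a CH, and C9 is the ketene carbon with O7 on it. Drawn out for the 4-bromophenyl member, the reaction is `C[C:3](=[O:1])[CH:8]=[C:9]=[O:7].Brc1ccc([C:6]#[CH:2])cc1>>C[c:3]1[o:1][c:6](-c2ccc(Br)cc2)[cH:2][c:9](=[O:7])[cH:8]1`. Two bonds form, O1-C6 and C9-C2. The varied group stands directly on C6, a reacting atom that takes on a new bond. The product, `Cc1cc(=O)cc(-c2ccc(Br)cc2)o1` in that member and `Cc1cc(=O)cc(C(F)(F)F)o1` in the other, holds a six-membered ring with the group beside the ring oxygen.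

From the structures one would expect the alkyne to hand electron density from C2 to C9, with positive charge building up on C6. The forecaster reasoned that the 4-bromophenyl ring would spread that charge over the ring. The trifluoromethyl group was expected to withdraw electrons and to destabilise a positive charge on C6. The forecaster expected the 4-bromophenyl member to have the lower barrier, and it also guessed how wide the gap would be.

The level is ωB97M-V/def2-TZVP//B3LYP-D3(BJ)/def2-SVP in the gas phase and the energies are given in electronic energy, unless something else is named; a barrier is counted from the separated molecules. On the direction of the effect, the blind forecast that the 4-bromophenyl member would have the lower barrier holds: the barrier in electronic energy above the separated molecules at ωB97M-V/def2-TZVP//B3LYP-D3(BJ)/def2-SVP in the gas phase for the trifluoromethyl member, 22.7 kcal/mol, is higher than that for the 4-bromophenyl member, 19.9 kcal/mol. The blind forecast of 5.0 kcal/mol for the gap by which the 4-bromophenyl member would lie below the other, both barriers taken in electronic energy above the separated molecules at ωB97M-V/def2-TZVP//B3LYP-D3(BJ)/def2-SVP in the gas phase, came out 2.2 kcal/mol too large. As a plain difference between the members, the barrier in electronic energy above the separated molecules at ωB97M-V/def2-TZVP//B3LYP-D3(BJ)/def2-SVP in the gas phase of the 4-bromophenyl member lies 2.8 kcal/mol below that of the trifluoromethyl member.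

Now to each transition state, one bond at a time. For these comparisons, bond orders are Wiberg bond orders in the IAO basis, at B3LYP-D3(BJ)/def2-SVP. Start with O1-C6, the bond that closes on the carbon bearing the varied group. In the calculation, the share of its change in bond order that O1-C6 has made at the transition state of the 4-bromophenyl member, 1%, is smaller than that at the transition state of the trifluoromethyl member, 20%. The other new bond sits at the terminal alkyne carbon, and there the share of its change in bond order that C9-C2 has made at the transition state of the 4-bromophenyl member, 46%, is larger than that at the transition state of the trifluoromethyl member, 24%. For the 4-bromophenyl member on its own, C9-C2 is further along than O1-C6 at the transition state of the 4-bromophenyl member. Counting both new bonds as a pair, the mean share of their change in bond order that the two forming bonds have made at the transition state of the trifluoromethyl member, 22%, and that at the transition state of the 4-bromophenyl member, 24%, are about the same.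

How evenly do the two change in each member? The synchronicity at the transition state of the trifluoromethyl member, 0.91, is larger than that at the transition state of the 4-bromophenyl member, 0.04. As for where the saddle point sits along the path, the transition state is early in both members. The end of the step comes next: the reaction energy in electronic energy between the separate, relaxed molecules of the two sides at ωB97M-V/def2-TZVP//B3LYP-D3(BJ)/def2-SVP in the gas phase for the trifluoromethyl member, -60.3 kcal/mol, is lower than that for the 4-bromophenyl member, -57.3 kcal/mol. The level used for the geometries has its own barriers, and here the barrier in electronic energy above the separated molecules at B3LYP-D3(BJ)/def2-SVP in the gas phase for the 4-bromophenyl member, 10.8 kcal/mol, is lower than that for the trifluoromethyl member, 14.7 kcal/mol.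

Does the share of O1-C6 at the transition state go along with the barrier?

In this pair the lower barrier in electronic energy above the separated molecules at ωB97M-V/def2-TZVP//B3LYP-D3(BJ)/def2-SVP in the gas phase goes with the smaller share of its change in bond order that O1-C6 has made at the transition state.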